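We begin at the frontier orbitals of the two molecules on the board: partner A is `CC(=O)[C:7](C)=[N+:8]=[N-:6]`, which bears N6, C7 and N8, and partner B is `C/[N:4]=[CH:9]/CC(F)F`, which bears N4 and C9. Partner A has the HOMO of partner A at -6.5 eV at B3LYP-D3(BJ)/def2-SVP and the LUMO of partner A at -2.0 eV at B3LYP-D3(BJ)/def2-SVP. Partner B has the HOMO of partner B at -7.1 eV at B3LYP-D3(BJ)/def2-SVP and the LUMO of partner B at -0.4 eV at B3LYP-D3(BJ)/def2-SVP. Which pairing of a filled orbital with an empty one lies closer? Here, the gap from the HOMO of partner B to the LUMO of partner A at B3LYP-D3(BJ)/def2-SVP, 5.2 eV, is smaller than the gap from the HOMO of partner A to the LUMO of partner B at B3LYP-D3(BJ)/def2-SVP, 6.1 eV.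

Now the labelled drawing: `CC(=O)[C:7](C)=[N+:8]=[N-:6].C/[N:4]=[CH:9]/CC(F)F>>CC(=O)[C@@:7]1(C)[N:8]=[N:6][N:4](C)[C@@H:9]1CC(F)F`. As drawn, from left to right, this step is a 1,3-dipolar cycloaddition of a diazo compound to an imine. Let us read the structures. C7 carries a methyl group and an acetyl group, and it is joined to N8, which is joined to N6. N4 carries a methyl group, and C9 carries a hydrogen and a difluoroethyl group. Two bonds form, C7-C9 and N6-N4, and a five-membered ring closes through C7, N8, N6, N4 and C9. C7-N8 and C9-N4 each drop to a single bond. How far have the new bonds come at the saddle point, and where does that point lie on the path?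

Throughout, by bond order is meant the Wiberg bond order in the IAO basis, by charge the IAO charge, at B3LYP-D3(BJ)/def2-SVP. The optimised saddle point has 2.06 Å for C7-C9 and 2.07 Å for N6-N4 at the transition state, and it carries a single imaginary frequency of 472i cm-1. In bond order we read C7-C9 with a bond order of 0.48 at the transition state and N6-N4 with a bond order of 0.39. As for progress, C7-C9 stands at 50% of its change in bond order, and N6-N4 stands at 33% of its change in bond order. Where does this structure stand between the two ends? The saddle point is central, and the path runs in one stage. Which way has charge moved? Partner A has given up 0.11 e of charge at the transition state, and partner B has taken up 0.11 e of charge at the transition state.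

Now the energies. The level is ωB97M-V/def2-TZVP//B3LYP-D3(BJ)/def2-SVP in the gas phase, the energies are given in electronic energy and a barrier is counted from the separated molecules, unless something else is named. What does it cost to bend each partner into this shape? The electronic distortion energy of partner A at B3LYP-D3(BJ)/def2-SVP in the gas phase, 32.3 kcal/mol, is larger than that of partner B, 14.8 kcal/mol. Against that cost stands an electronic interaction energy of -27.8 kcal/mol between the two distorted partners at the transition state at B3LYP-D3(BJ)/def2-SVP in the gas phase. How high is the step? The calculation gives a barrier that comes to 22.7 kcal/mol above the separated molecules, in electronic energy at ωB97M-V/def2-TZVP//B3LYP-D3(BJ)/def2-SVP in the gas phase. And where does it end? The path closes with a -23.5 kcal/mol reaction energy between the separate, relaxed molecules of the two sides, in electronic energy at ωB97M-V/def2-TZVP//B3LYP-D3(BJ)/def2-SVP in the gas phase.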